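Which groups sit at the reacting atoms? In the carbonyl oxide `[O-:6][O+:2]=[C:3](Cc1ncco1)[CH2:5]c1ncco1`, C3 carries a double bond to O2, and O2, with a positive formal charge, carries O6, with a negative formal charge. C3 also bears two methylene groups, and each of these joins it to an oxazole ring at the ring carbon between oxygen and nitrogen. One of the two methylene carbons is C5, and H5 is one of its two hydrogens.

What does the reaction as drawn connect? It reads `c1coc(C[C:3](=[O+:2][O-:6])[CH2:5]c2ncco2)n1>>c1coc(C/[C:3]([O:2][OH:6])=[CH:5]/c2ncco2)n1`.

As drawn, from left to right, this step is a 1,4-shift of a hydrogen from the syn alkyl group of a carbonyl oxide to its end oxygen.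

Which atoms lie between the hydrogen's old and new partners? The chain runs from C5 through C3 and O2 to O6, and H5 passes from the one end of this chain to the other.

Which bonds change? The H5-C5 bond breaks and the H5-O6 bond forms. C5-C3 rises to a double bond, and C3-O2 drops to a single bond.

What is new in the product? The vinyl hydroperoxide `[OH:6][O:2]/[C:3](=[CH:5]\c1ncco1)Cc1ncco1` has a hydroxyl end at O6, made with H5, and carries no formal charges on O2 or O6. C3 now bears the peroxide oxygen O2 through a single bond, and C5 bears one hydrogen and its oxazole ring.

Electronic energies in the gas phase, barriers from the reactant at its lowest located minimum; both levels on geometries from B3LYP-D3(BJ)/def2-SVP.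

The barrier of this step: 20.1 kcal/mol at B3LYP-D3(BJ)/def2-SVP; 21.0 kcal/mol at B3LYP-D3(BJ)/def2-TZVP; the move, +0.9 kcal/mol.

In its class the 63 steps computed alike have a median move of +1.4 kcal/mol; eight of ten are found in the span from +0.6 kcal/mol to +1.8 kcal/mol: this step lies inside that span.

For a next step computed alike expect the barrier at B3LYP-D3(BJ)/def2-TZVP within 0.8 kcal/mol of its barrier at B3LYP-D3(BJ)/def2-SVP plus the class's median: in eight of ten cases or more a counted step stayed within the allowance.

This step's own barriers, 20.1 kcal/mol at B3LYP-D3(BJ)/def2-SVP and 21.0 kcal/mol at B3LYP-D3(BJ)/def2-TZVP, differ by 0.9 kcal/mol; adding the median gives 21.5 kcal/mol and leaves 0.5 kcal/mol: within the allowance.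

This step belongs to the 63 steps counted.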